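Let us put both molecules on the board and read the groups around the reacting atoms. The first partner is `COC(=O)C[N+:3](=[CH2:7])[O-:4]`. Its nitrogen N3 carries a formal positive charge, is drawn with a double bond to the unsubstituted methylene carbon C7, and holds the negatively charged oxygen O4. The third group on N3 is a methylene that leads on to a methyl ester. The second partner is `O=C1OC[CH:5]=[CH:8]1`, a ring of five atoms as drawn, with an oxygen and a carbonyl carbon among them. In it C8 is joined directly to the carbonyl carbon, and C5 is joined to the ring methylene that bears the ring oxygen.

The product is `COC(=O)C[N:3]1[CH2:7][C@H:5]2COC(=O)[C@H:8]2[O:4]1`. Reading across, C7-C5 forms and O4-C8 forms. C7-N3 drops to a single bond, and C5-C8 drops to a single bond as well. The atoms C7, N3, O4, C8 and C5 then make up a new ring, fused to the lactone along the bond between C5 and C8. At the transition state the reacting atoms form a ring of five atoms, and the arrangement is exo.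

What do we want to know? How long are the two new bonds at different places on the path, and what are their bond orders there? Where on the path does the transition state lie? How high is the barrier? Does the change of bonds come in one stage or in several?

Two conventions before any number goes on the board. For the energies, the level is B3LYP-D3(BJ)/def2-SVP in the gas phase and the energies are given in electronic energy, unless something else is named; a barrier is counted from the complex of the two partners. For the bonds, bond orders are Wiberg bond orders in the IAO basis.

We walk from the reactant end and stop where the methylene carbon and the oxygen of the first partner both face the alkene carbons of the lactone. In the calculation, 25% into the stretch of the path in which the bonds change, the electronic energy at B3LYP-D3(BJ)/def2-SVP in the gas phase stands at 11.3 kcal/mol above the complex of the two partners; C7-C5 is 2.46 Å long (bond order 0.14), O4-C8 is 2.40 Å long (0.11).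

Next we look for the top of the profile. On its position, the transition state comes at 50% of the stretch of the path in which the bonds change. A second way of placing it goes by the bonds themselves: judged by how far the bond changes have come, the transition state is early. The climb to that top comes out as a barrier of 16.2 kcal/mol in electronic energy above the complex of the two partners at B3LYP-D3(BJ)/def2-SVP in the gas phase. On the same geometries, a second functional yields a barrier of 20.6 kcal/mol in electronic energy above the complex of the two partners at ωB97M-V/def2-TZVP//B3LYP-D3(BJ)/def2-SVP in the gas phase.

Now the question of stages. The computed path settles it: along the path the bonds change in one stage. For each new bond we can also mark its own midpoint: C7-C5 is half changed at 53% of the stretch of the path in which the bonds change, and O4-C8 is half changed at 63% of that stretch.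

What remains is the product end, where we look at the same two contacts in the closing ring and at the energy. There, 96% into the stretch of the path in which the bonds change, the electronic energy at B3LYP-D3(BJ)/def2-SVP in the gas phase stands at 8.9 kcal/mol below the complex of the two partners; C7-C5 is 1.58 Å long (bond order 0.94), O4-C8 is 1.63 Å long (0.83).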